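`COC(=O)[N-:2][N+:8](C)=[CH2:1].C[CH:9]=[CH2:5]`

Bonds to make: C1-C9 and N2-C5, between the two molecules of `COC(=O)[N-:2][N+:8](C)=[CH2:1].C[CH:9]=[CH2:5]>>COC(=O)[N:2]1[N:8](C)[CH2:1][C@@H:9](C)[CH2:5]1`. The step drawn here, read from left to right, is a 1,3-dipolar cycloaddition of an azomethine imine to an alkene. The dipole is `[CH2:1]=[N+:8](C)[N-:2]C(=O)OC`, and its reacting chain runs C1, N8, N2. C1 is a methylene end, double-bonded to N8. N8 carries the formal plus charge and a methyl group. N2, singly bonded to N8, carries the formal minus charge and a methoxycarbonyl group. The alkene is propene, `[CH2:5]=[CH:9]C`. C9 is its substituted carbon, with the methyl group and one hydrogen, and C5 is its methylene end. The new bond C1-C9 joins the methylene end of the dipole to the substituted alkene carbon. The new bond N2-C5 joins the anionic nitrogen to the methylene end of the alkene. C1-N8 drops to a single bond, and C9-C5 drops to a single bond. The product, `COC(=O)[N:2]1[CH2:5][C@H:9](C)[CH2:1][N:8]1C`, has a new neutral five-membered ring of N2, N8, C1, C9 and C5, and C9 is now a stereocentre. Both barriers count from the separated molecules, at B3LYP-D3(BJ)/def2-SVP in the gas phase, with geometries and harmonic frequencies of that level; in this class two molecules meet at the saddle point. No vibration is ever at rest; what all of them keep at absolute zero is the zero-point energy, and its change enters the barrier. In electronic energy the barrier is 3.0 kcal/mol, with zero-point energy 4.7 kcal/mol: this step's correction comes to +1.7 kcal/mol. In the 101 steps counted for this class the median correction is +1.5 kcal/mol, four in five from +1.2 kcal/mol to +1.7 kcal/mol; this step's correction lies at the upper end of that range. Adding 1.5 kcal/mol to the electronic barrier of each of these steps gave the one with zero-point energy to within 0.3 kcal/mol in at least four cases in five: the margin to keep. On this step the rule predicts 4.5 kcal/mol, the calculation finds 4.7 kcal/mol, 0.2 kcal/mol away, inside the margin.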